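What can be said before any energy appears? Start with the drawing: `C/[CH:8]=[CH:1]\[CH:2]=[CH2:5].C/[N:3]=[CH:7]/c1cccnc1>>C[C@@H:8]1[CH:1]=[CH:2][CH2:5][C@@H:7](c2cccnc2)[N:3]1C`. C8, at one end of the diene, carries a methyl group, and C5, at the other end, is a methylene end with no substituent. In the imine, N3 carries a methyl group, and C7 carries a hydrogen and a pyridine ring. In the drawn product, C5-C7 and C8-N3 form, and they close a six-membered ring of C8, C1, C2, C5, C7 and N3. C5-C2 and C1-C8 each drop to a single bond, C7-N3 drops to a single bond too, and C2-C1 rises to a double bond.

As drawn, from left to right, this step is a hetero-Diels-Alder reaction of a diene with a heterodienophile.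

The transition state is endo, with the reacting atoms in a ring of six atoms. What has to be known next? How high is the barrier at the level of the geometry, what does each other level do to that figure, and what does the reaction energy come to? The saddle point and the minima on both sides were optimised at B3LYP-D3(BJ)/def2-SVP, and every other level here is a single point on those structures. The level is B3LYP-D3(BJ)/def2-SVP in the gas phase, the energies are given in electronic energy and a barrier is counted from the separated molecules, unless something else is named.

What does a change of basis set alone do to the figure? Going from B3LYP-D3(BJ)/def2-SVP to B3LYP-D3(BJ)/def2-TZVP//B3LYP-D3(BJ)/def2-SVP, in electronic energy in the gas phase, raises the barrier, counted from the separated molecules, by 4.3 kcal/mol. Another functional comes next, on two basis sets. Going from B3LYP-D3(BJ)/def2-SVP to M06-2X/6-311+G(d,p)//B3LYP-D3(BJ)/def2-SVP, in electronic energy in the gas phase, raises the barrier, counted from the separated molecules, by 3.5 kcal/mol. For its other basis set, going from B3LYP-D3(BJ)/def2-SVP to M06-2X/6-31G(d)//B3LYP-D3(BJ)/def2-SVP, in electronic energy in the gas phase, raises the barrier, counted from the separated molecules, by 2.8 kcal/mol. Two further functionals remain to be asked about. Going from B3LYP-D3(BJ)/def2-SVP to PBE0-D3(BJ)/def2-TZVP//B3LYP-D3(BJ)/def2-SVP, in electronic energy in the gas phase, raises the barrier, counted from the separated molecules, by 1.6 kcal/mol. For the last of them, going from B3LYP-D3(BJ)/def2-SVP to ωB97X-D/def2-TZVP//B3LYP-D3(BJ)/def2-SVP, in electronic energy in the gas phase, raises the barrier, counted from the separated molecules, by 7.9 kcal/mol.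

Those are differences, and a sceptic wants the figures behind them. Where does the barrier stand at each level? With the saddle point and the minima on both sides kept as optimised at B3LYP-D3(BJ)/def2-SVP, the barrier in electronic energy above the separated molecules in the gas phase comes to 26.6 kcal/mol at B3LYP-D3(BJ)/def2-SVP, 30.9 kcal/mol at B3LYP-D3(BJ)/def2-TZVP, 30.1 kcal/mol at M06-2X/6-311+G(d,p), 29.4 kcal/mol at M06-2X/6-31G(d), 28.2 kcal/mol at PBE0-D3(BJ)/def2-TZVP and 34.5 kcal/mol at ωB97X-D/def2-TZVP.

What about the far end of the step, the product set against the two starting molecules? Here the levels come in the same order, beginning with the level of the geometry, which has a -27.8 kcal/mol reaction energy at B3LYP-D3(BJ)/def2-SVP in the gas phase, in electronic energy, between the separate, relaxed molecules of the two sides. Next comes a -20.5 kcal/mol reaction energy at B3LYP-D3(BJ)/def2-TZVP//B3LYP-D3(BJ)/def2-SVP in the gas phase, in electronic energy, between the separate, relaxed molecules of the two sides. Then come a -31.0 kcal/mol reaction energy at M06-2X/6-311+G(d,p)//B3LYP-D3(BJ)/def2-SVP in the gas phase, in electronic energy, between the separate, relaxed molecules of the two sides and a -34.0 kcal/mol reaction energy at M06-2X/6-31G(d)//B3LYP-D3(BJ)/def2-SVP in the gas phase, in electronic energy, between the separate, relaxed molecules of the two sides. The series closes with a -31.5 kcal/mol reaction energy at PBE0-D3(BJ)/def2-TZVP//B3LYP-D3(BJ)/def2-SVP in the gas phase, in electronic energy, between the separate, relaxed molecules of the two sides and a -29.3 kcal/mol reaction energy at ωB97X-D/def2-TZVP//B3LYP-D3(BJ)/def2-SVP in the gas phase, in electronic energy, between the separate, relaxed molecules of the two sides.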